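`C=[C:2]([N:5]=[C:6]=O)[CH:1](C)O`

Question: how does the shift of C1 from C2 to C6 in `C=[C:2]([N:5]=[C:6]=O)[CH:1](C)O` run along its path, and what does it cost?

Read the drawn structures to start with. C1 is a saturated carbon that bears a methyl group, a hydroxyl group and a hydrogen. It is bonded to C2, which is part of a terminal carbon-carbon double bond and also carries the nitrogen N5. N5 belongs to an isocyanate group, whose middle carbon is C6, and C6 carries the oxygen. In the product `C=[C:2]=[N:5][C:6](=O)[CH:1](C)O` the same C1, with its methyl and hydroxyl groups, stands on C6, which is now a carbonyl carbon bonded to N5. C1-C6 forms. C1-C2 breaks. The reacting atoms C1, C2, N5 and C6 form a ring of four atoms at the transition state.

From the structures alone, a forecaster reasoned as follows. The forecaster thought that a saturated carbon moving across three atoms in a four-membered arrangement would be costly. It reasoned that C1 would have to keep partial bonding to both carbons at once, with orbitals that should overlap poorly. The hydroxyl and methyl groups on C1 were expected to help only slightly, and the isocyanate carbon was expected to assist the new bond. The forecaster concluded that the barrier should lie beyond thermal reach. It reasoned that the old bond should stretch ahead of the new one, since the migrating group would have to detach in part and sweep over the nitrogen. The saddle point was expected roughly midway, with C1 about equally distant from the two carbons. The forecaster argued that a separated fragment would cost too much, so it expected a single saddle with no intermediate.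

Now the calculation. On conventions, what follows is electronic energy at B3LYP-D3(BJ)/def2-SVP in the gas phase wherever nothing else is named, with each barrier counted from the minimum at the reactant end of the path, and the bond orders are of Wiberg's kind, in the IAO basis.

The thing to look at near the start of the stretch is how C1 stands to its two partner carbons: 3% into the stretch of the path in which the bonds change, the electronic energy at B3LYP-D3(BJ)/def2-SVP in the gas phase stands at 44.2 kcal/mol above the minimum at the reactant end of the path; C1-C6 is 2.53 Å long (bond order 0.01), C1-C2 is 1.83 Å long (0.85).

The next place to look at the same two distances is the top of the profile: 64% into that stretch the energy stands at 94.4 kcal/mol; C1-C6 is 2.02 Å long (bond order 0.42), C1-C2 is 2.25 Å long (0.25). This is the saddle point itself, as the transition state comes at 64% of the stretch of the path in which the bonds change.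

How high is the climb? The path's own level yields a barrier in electronic energy above the minimum at the reactant end of the path at B3LYP-D3(BJ)/def2-SVP in the gas phase that comes to 94.4 kcal/mol. A single-point energy on the same geometries gives a barrier in electronic energy above the minimum at the reactant end of the path at ωB97M-V/def2-TZVP//B3LYP-D3(BJ)/def2-SVP in the gas phase that comes to 93.9 kcal/mol. Concerning the height, the blind forecast of 52.0 kcal/mol for the barrier in electronic energy above the minimum at the reactant end of the path at B3LYP-D3(BJ)/def2-SVP in the gas phase lies 42.4 kcal/mol under the calculated value.

How do the two bonds at C1 compare at the top? There, C1-C2 is further along than C1-C6 at the transition state. Along the stretch, C1-C2 is half changed at 46% of the stretch of the path in which the bonds change, and C1-C6 is half changed at 68% of that stretch. Turning to the sequence: the blind forecast that C1-C2 would change before C1-C6 along the path has the numbers leaning its way: they put C1-C2 ahead, though not by enough on every measure for a firm call.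

The forecast that the transition state would be central holds: judged by how far the bond changes have come, the transition state is central.

As for the shape of the profile, the forecast that the path would run in one stage holds: the path has a single stage.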